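In `c1cncc([C:10]#[N+:1][CH-:9][C:3]2=[C:7]([CH3:2])CCC2)c1>>c1cncc(/[CH:10]=[N:1]/[CH:9]=[C:3]2/CCC[C:7]2=[CH2:2])c1` the bond to be made is H2-C10 and the bond to be broken is H2-C2. The step drawn here, read from left to right, is a [1,6] shift of hydrogen from a methyl group, cis to the dipole on the far carbon of the vinyl group, to the nitrile carbon of a C-vinyl nitrile ylide, giving a 2-azatriene. The reactant is built on an open chain of six atoms, C2, C7, C3, C9, N1 and C10, with H2 as one of the three hydrogens of the methyl carbon C2 at one end. At the other end C10 bears a pyridine ring, attached through a ring carbon that is separated from the ring nitrogen by one further ring carbon, and C10 has a triple bond to N1. N1 carries the formal positive charge. Its neighbour C9 carries the formal negative charge and one hydrogen, and it is bonded to C3. C3 and C7 are joined by a double bond and belong to a five-membered carbocycle, closed by three methylene groups between them. The product has no formal charges. C2-C7 rises to a double bond, and C2, with two hydrogens, is a methylene end outside the ring. C3-C9 rises to a double bond, also outside the ring. C7-C3 drops to a single bond. C10 has a double bond to N1 in place of the triple bond, and its three substituents are the pyridine ring, the former H2 and N1. Every structure stays as optimised in the gas phase; a solvent model changes the energy alone; one level serves throughout, B3LYP-D3(BJ)/def2-SVP, and the energies are electronic; as its zero a barrier has the reactant at its lowest located minimum. From the gas phase to a conductor-like polarizable continuum model of toluene this step's barrier goes from 14.7 kcal/mol to 15.2 kcal/mol: the change of medium shifts the barrier by +0.5 kcal/mol. Across the 166 steps counted in this class, a median shift of +0.6 kcal/mol is found, and a span of +0.4 kcal/mol to +0.8 kcal/mol for eight of ten; this step belongs to those counted and lies within that span. When a further step of the class is taken up, the estimate of the barrier in the conductor-like model of toluene is the value in the gas phase plus 0.6 kcal/mol; the margin that goes with the estimate is 0.2 kcal/mol, the span's greatest distance from the median; the margin takes up the spread of the shift: how near a continuum model comes to a real solvent is another matter. With this step's own numbers the rule reads 14.7 kcal/mol plus 0.6 kcal/mol, or 15.3 kcal/mol; the barrier computed in the conductor-like model of toluene is 15.2 kcal/mol; the gap, 0.1 kcal/mol, lies inside the margin; with nothing added the gap would be 0.5 kcal/mol.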